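Question: when `C#[N+][NH-]` adds to `CC(C)=COC(C)C`, what barrier does each of the two possible orientations have, and what distinguishes the two transition states?

In `[CH:5]#[N+:6][NH-:8]`, C5 carries one hydrogen and a triple bond to N6, which bears the formal positive charge, while N8 carries one hydrogen and the formal negative charge. In `CC(C)O[CH:9]=[C:4](C)C`, C9 carries one hydrogen and the isopropoxy group through its oxygen, C4 carries two methyl groups, and a double bond joins C9 to C4. The reacting ends are C5 and N8 on one molecule and C4 and C9 on the other, so there are two ways to pair them.

The methyl-bearing carbon at carbon path is `[CH:5]#[N+:6][NH-:8].CC(C)O[CH:9]=[C:4](C)C>>CC(C)O[C@H:9]1[NH:8][N:6]=[CH:5][C:4]1(C)C`: C5-C4 and N8-C9 form, and the product is `CC(C)O[C@H]1NN=CC1(C)C`. The methyl-bearing carbon at nitrogen path is `[CH:5]#[N+:6][NH-:8].CC(C)O[CH:9]=[C:4](C)C>>CC(C)O[C@@H:9]1[CH:5]=[N:6][NH:8][C:4]1(C)C`: C5-C9 and N8-C4 form, and the product is `CC(C)O[C@@H:9]1[CH:5]=[N:6][NH:8][C:4]1(C)C`. On both paths C4-C9 drops to a single bond and C5-N6 goes from triple to double. Each product holds a ring of five atoms made of C4, C5, N6, N8 and C9. The sequence differs: N8 sits next to C9 in one ring and next to C4 in the other.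

The forecaster reasoned that oxygen donation would make C4 the nucleophilic end of the alkene and that C9 could stabilise positive character. It reasoned, mistakenly, that the two methyl groups on C4 would reinforce this polarisation; in fact they push π density towards C9 and so partly oppose it. The forecaster thought that C5 would be the electrophilic end of the other molecule and N8 the electron-rich end. The forecaster reasoned that the pairing of C4 with C5 and of N8 with C9 would match this charge flow. The forecaster argued that the reversed orientation would run against it. The forecaster expected that the path pairing C4 with C5 would have the lower barrier, and that electronic matching would decide the gap.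

What follows is electronic energy at ωB97M-V/def2-TZVP on geometries from B3LYP-D3(BJ)/def2-SVP in the gas phase, with each barrier counted from the separated molecules, wherever nothing else is named. The blind forecast that the methyl-bearing carbon at carbon path would have the lower barrier holds: the barrier in electronic energy above the separated molecules at ωB97M-V/def2-TZVP//B3LYP-D3(BJ)/def2-SVP in the gas phase on the methyl-bearing carbon at nitrogen path, 12.5 kcal/mol, is higher than that on the methyl-bearing carbon at carbon path, 9.1 kcal/mol. On the margin between the paths, the blind forecast of 4.0 kcal/mol for the gap by which the methyl-bearing carbon at carbon path would lie below the other, both barriers taken in electronic energy above the separated molecules at ωB97M-V/def2-TZVP//B3LYP-D3(BJ)/def2-SVP in the gas phase, came out 0.6 kcal/mol too large, which counts as a hit.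

Next come the two saddle points, where the reacting atoms form a ring of five atoms in each case. Bond orders are Wiberg bond orders in the IAO basis, at B3LYP-D3(BJ)/def2-SVP. At the saddle point that joins C4 to C5, C5-C4 has made 33% of its change in bond order at the transition state of the methyl-bearing carbon at carbon path, and N8-C9 has made 14% of its change in bond order. At the transition state of the methyl-bearing carbon at carbon path, N8-C9 is less advanced than C5-C4. The other saddle point joins C5 to C9: C5-C9 has made 28% of its change in bond order at the transition state of the methyl-bearing carbon at nitrogen path, and N8-C4 has made 25% of its change in bond order. At the transition state of the methyl-bearing carbon at nitrogen path, C5-C9 and N8-C4 are about equally far along.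

The verdict on the fork follows from the two barriers: the methyl-bearing carbon at carbon path is favoured over the methyl-bearing carbon at nitrogen path, of the paths computed. In the calculation, the barrier in electronic energy above the separated molecules at ωB97M-V/def2-TZVP//B3LYP-D3(BJ)/def2-SVP in the gas phase of the methyl-bearing carbon at nitrogen path lies 3.4 kcal/mol above that of the methyl-bearing carbon at carbon path.

What distinguishes the two transition states? One question is how far each reaction has come: the mean share of their change in bond order that the two forming bonds have made at the transition state of the methyl-bearing carbon at carbon path, 24%, and that at the transition state of the methyl-bearing carbon at nitrogen path, 26%, are about the same. Along the same line, the transition state is early in both paths. A second question concerns the balance between the two forming bonds: the synchronicity at the transition state of the methyl-bearing carbon at nitrogen path, 0.94, is larger than that at the transition state of the methyl-bearing carbon at carbon path, 0.59.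

The products are the next thing to compare: the reaction energy in electronic energy between the separate, relaxed molecules of the two sides at ωB97M-V/def2-TZVP//B3LYP-D3(BJ)/def2-SVP in the gas phase on the methyl-bearing carbon at nitrogen path, -65.1 kcal/mol, is higher than that on the methyl-bearing carbon at carbon path, -68.5 kcal/mol. The geometry's own level gives a second pair of barriers: the barrier in electronic energy above the separated molecules at B3LYP-D3(BJ)/def2-SVP in the gas phase on the methyl-bearing carbon at carbon path, 4.7 kcal/mol, is lower than that on the methyl-bearing carbon at nitrogen path, 8.5 kcal/mol.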